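`[CoH:1]<-1(<-[C-]#[O+])(<-[CH2:4]=[CH:5]1CS/C=C(\n1c(C(c2ccc(Br)cc2)=O)noc1=O)C)(<-[C-:3]#[O+])<-[C-]#[O+]`

The organic partner is an allyl alkenyl sulfide, and it sits side-on on Co1 through its terminal alkene, C4-C5. The alkenyl arm on sulfur carries a methyl group and the nitrogen of an oxadiazolone ring, and that ring bears a bromobenzoyl group. The step, from a hydrido cobalt carbonyl complex to its alkyl, reads: `[CoH:1]<-1(<-[C-]#[O+])(<-[CH2:4]=[CH:5]1CS/C=C(\n1c(C(c2ccc(Br)cc2)=O)noc1=O)C)(<-[C-:3]#[O+])<-[C-]#[O+]>>[Co:1](<-[C-:3]#[O+])(<-[C-]#[O+])([CH2:4][CH2:5]CS/C=C(/C)n1c(onc1C(=O)c1ccc(Br)cc1)=O)<-[C-]#[O+]`. The drawing shows an insertion of an alkene into a cobalt-hydrogen bond that gives the linear alkyl. In the starting complex Co1 holds three carbon monoxide ligands, one of them labelled through C3, and H1 is a hydride on the same metal. Both ends of the drawing keep the sulfide, the oxadiazolone ring and the bromobenzoyl group as they were, and the change stays at the metal and the allyl end. C5-H1 forms, and Co1-H1 and Co1-C5 pass into an agostic contact. At the end the drawing ties the alkyl to Co1 through C4, with C5 now a methylene group between C4 and the sulfide arm. OrbMol v2 (a neural network potential) supplied coordinates and energies; OrbMol v2 was fitted to ωB97M-V/def2-TZVPD, and a small network trained at that level on like steps corrected geometries and energies alike.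

The drawing leaves several matters open. How does the alkene lie against the metal-hydrogen bond before anything moves? At the start the alkene is already lined up with the bond from Co1 to H1. Where does C3 stand relative to H1, and does it keep that place? On Co1, C3 starts opposite H1, and at the end it stands beside H1. Does the alkyl keep any further hold on the metal once the step is over? The drawing leaves it out, but at the end H1 and C5 are still held by Co1, an agostic contact. Which spin state does the complex carry? All three points were treated with paired spins, as a singlet.

How far has H1 gone from Co1 when the barrier is crossed? Co1-H1 comes to 1.50 Å at the top of the barrier, against 1.48 Å in the starting form and 1.74 Å in the final form. How far is it then from C5? At the top of the barrier C5-H1 is 1.63 Å, in the final form 1.17 Å. Does the metal loosen its hold on C5 along the way? In the starting form Co1-C5 is 2.22 Å, at the top of the barrier 2.14 Å, in the final form 2.23 Å. How much of the alkene remains in C4-C5? In the starting form C5-C4 is 1.36 Å, at the top of the barrier 1.40 Å, in the final form 1.50 Å. What happens to Co1-C4, the tie that the final drawing keeps? Co1-C4 goes from 2.08 Å at the top of the barrier to 1.97 Å in the final form. What shape do the moving atoms take around the metal at the top? The angle C4-Co1-H1 is 88° at the top of the barrier, and at the top of the barrier the angle Co1-H1-C5 comes to 86°. Does the carbonyl at C3 feel the change? In the starting form Co1-C3 is 1.80 Å, at the top of the barrier 1.78 Å, in the final form 1.78 Å.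

Gas-phase electronic energy is meant, measured from the starting minimum. The forward path crosses a 2.4 kcal/mol barrier. One starting conformer lies behind the barrier. Counted from the start, the final form is 5.4 kcal/mol lower. One barrier of the step, forward or back, lies near the error of the method. The electronic energies contain no zero-point energy, while a hydrogen moves in this step. Forms with the ligands rearranged were not computed, and no other reactive group of the molecule was tested. The calculation did not choose which carbon ends on cobalt; the drawing set it.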